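I start with what is drawn. `c1ccc([C:5]#[N+:8][S-:3])cc1` is a chain of three atoms on a phenyl ring: C5 bears the ring, N8 sits next to it with the positive formal charge, and S3 stands at the end with the negative one. The partner is `C[C:1](c1ccco1)=[CH2:9]`. C1 carries a methyl group and a furan ring. C9 carries only hydrogens, a bare methylene end. C1 and C9 share the double bond.

That gives me two ends on each side. C5 and S3 are the ends of the chain. C1 and C9 are the ends of the double bond. Each end must find a partner, and there are two ways to pair them. I write both down.

The substituted carbon at carbon path: `c1ccc([C:5]#[N+:8][S-:3])cc1.C[C:1](c1ccco1)=[CH2:9]>>C[C@:1]1(c2ccco2)[C:5](c2ccccc2)=[N:8][S:3][CH2:9]1`. Here C5-C1 forms and S3-C9 forms. The substituted carbon at sulfur path: `c1ccc([C:5]#[N+:8][S-:3])cc1.C[C:1](c1ccco1)=[CH2:9]>>C[C@:1]1(c2ccco2)[S:3][N:8]=[C:5](c2ccccc2)[CH2:9]1`. Here C5-C9 forms and S3-C1 forms. In both, C1-C9 drops to a single bond and C5-N8 drops from a triple to a double bond. Each product as drawn holds a five-membered ring with sulfur and nitrogen side by side. In `C[C@@]1(c2ccco2)CSN=C1c1ccccc1` the carbon with the methyl and furan groups is bonded to the carbon with the phenyl ring. In `C[C@@]1(c2ccco2)CC(c2ccccc2)=NS1` that same carbon is bonded to sulfur.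

What would one expect from these structures alone? The forecaster reasoned that the furan ring would make the alkene nucleophilic. It reasoned that C9 would carry the larger orbital coefficient. It thought that C5 would be the more electrophilic end of the chain. The forecaster expected that the best orbital match would pair C9 with C5 and send C1 to sulfur. It argued that the long, soft sulfur bond would suit the carbon with the methyl and furan groups. The forecaster argued that the phenyl-bearing C5 should meet the bare methylene end. The forecaster expected that the substituted carbon at sulfur path would have the lower barrier. It guessed a size for the gap as well.

For the energies, here the level is ωB97M-V/def2-TZVP//B3LYP-D3(BJ)/def2-SVP in the gas phase, energies are told in electronic energy and a barrier is measured from the separated molecules, save where something else is named. The blind forecast that the substituted carbon at sulfur path would have the lower barrier does not hold: the barrier in electronic energy above the separated molecules at ωB97M-V/def2-TZVP//B3LYP-D3(BJ)/def2-SVP in the gas phase on the substituted carbon at sulfur path, 11.3 kcal/mol, is higher than that on the substituted carbon at carbon path, 9.5 kcal/mol. The blind forecast of 3.5 kcal/mol for the gap by which the substituted carbon at sulfur path would lie below the other, both barriers taken in electronic energy above the separated molecules at ωB97M-V/def2-TZVP//B3LYP-D3(BJ)/def2-SVP in the gas phase, came out 5.3 kcal/mol too large.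

Next I ask what the two saddle points look like. On the substituted carbon at carbon path I go to the two bonds being made. The optimised structure has C5-C1 at 2.32 Å and S3-C9 at 2.49 Å at the transition state of the substituted carbon at carbon path. I do the same on the rival path. The saddle point there shows C5-C9 at 2.20 Å and S3-C1 at 3.01 Å at the transition state of the substituted carbon at sulfur path.

Now I commit to a verdict on the two barriers. The substituted carbon at carbon path is favoured over the substituted carbon at sulfur path, of the paths computed. In numbers, the barrier in electronic energy above the separated molecules at ωB97M-V/def2-TZVP//B3LYP-D3(BJ)/def2-SVP in the gas phase of the substituted carbon at sulfur path lies 1.8 kcal/mol above that of the substituted carbon at carbon path.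

And the products? The reaction energy in electronic energy between the separate, relaxed molecules of the two sides at ωB97M-V/def2-TZVP//B3LYP-D3(BJ)/def2-SVP in the gas phase on the substituted carbon at carbon path, -46.8 kcal/mol, and that on the substituted carbon at sulfur path, -47.7 kcal/mol, are about the same.

Back to the saddle points, one question at a time. For the comparison of bonds, the bond orders are of Wiberg's kind, in the IAO basis, at B3LYP-D3(BJ)/def2-SVP. How far have the new bonds come? The mean share of their change in bond order that the two forming bonds have made at the transition state of the substituted carbon at sulfur path, 24%, is smaller than that at the transition state of the substituted carbon at carbon path, 34%. How even are the two bonds on each path? The synchronicity at the transition state of the substituted carbon at carbon path, 0.82, is larger than that at the transition state of the substituted carbon at sulfur path, 0.74. Where do the saddle points stand along their paths? The transition state is early in both paths.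

One thing remains: the level. Only one of the two levels tried names the substituted carbon at carbon path, and the verdict above belongs to ωB97M-V/def2-TZVP. At the level of the geometries, the barrier in electronic energy above the separated molecules at B3LYP-D3(BJ)/def2-SVP in the gas phase on the substituted carbon at carbon path, 6.5 kcal/mol, is higher than that on the substituted carbon at sulfur path, 5.1 kcal/mol.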